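`CC(=O)O[C:1](/[CH:7]=[N:5]/C)=[C:2](\C)[CH3:6]`

How does the barrier of this hydrogen shift respond when the group on C1 is an acetoxy group in one molecule and a cyclobutyl group in the other?

Good question, and the drawings are the place to start. The acetoxy member reacts as `CC(=O)O[C:1](/[CH:7]=[N:5]/C)=[C:2](\C)[CH3:6]>>CC(=O)O/[C:1](=[CH:7]/[NH:5]C)[C:2](C)=[CH2:6]`, and the cyclobutyl member reacts as `C/[N:5]=[CH:7]/[C:1](C1CCC1)=[C:2](/C)[CH3:6]>>C[NH:5]/[CH:7]=[C:1](/C1CCC1)[C:2](C)=[CH2:6]`. In both molecules C2 carries two methyl groups, and one of them is C6, which holds H6. At the other end of the chain stands C7, joined by its double bond to N5, and N5 carries a methyl group of its own. The drawn change is the same in both: H6-C6 breaks and H6-N5 forms. Around these, C6-C2 and C1-C7 rise to a double bond, while C2-C1 and C7-N5 drop to a single bond.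

Now the one difference. The acetoxy group is tied to C1 through an oxygen, and the cyclobutyl group through a carbon of its four-membered ring. C1 lies two bonds from C6 and two bonds from N5, so the varied group sits further off from the atoms that exchange H6.

The forecaster reasoned that a hydrogen passing to nitrogen would leave partial negative charge on the carbon chain, and that C1 would share in it. It reasoned that the acetoxy oxygen should draw this charge away inductively. It thought the cyclobutyl group should have essentially no polar effect. The forecaster concluded that the acetoxy member would have the lower barrier, and it guessed how wide the gap would be.

Energies are given in electronic energy at ωB97M-V/def2-TZVP//B3LYP-D3(BJ)/def2-SVP in the gas phase, unless something else is named, and a barrier is counted from the reactant at its lowest located minimum. The blind forecast that the acetoxy member would have the lower barrier does not hold: the barrier in electronic energy above the reactant at its lowest located minimum at ωB97M-V/def2-TZVP//B3LYP-D3(BJ)/def2-SVP in the gas phase for the cyclobutyl member, 27.7 kcal/mol, is lower than that for the acetoxy member, 30.8 kcal/mol. As for the size of the separation, the blind forecast of 2.0 kcal/mol for the gap by which the acetoxy member would lie below the other, both barriers taken in electronic energy above the reactant at its lowest located minimum at ωB97M-V/def2-TZVP//B3LYP-D3(BJ)/def2-SVP in the gas phase, came out 5.1 kcal/mol too large. Setting the two barriers side by side, the barrier in electronic energy above the reactant at its lowest located minimum at ωB97M-V/def2-TZVP//B3LYP-D3(BJ)/def2-SVP in the gas phase of the acetoxy member lies 3.1 kcal/mol above that of the cyclobutyl member.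

Next come the transition states, taken one member at a time. By bond order is meant the Wiberg bond order in the IAO basis, at B3LYP-D3(BJ)/def2-SVP. Begin with the two bonds to H6: at the transition state of the cyclobutyl member, H6-C6 and H6-N5 are about equally far along. Turning to the molecule with the oxygen on C1, H6-C6 and H6-N5 are about equally far along at the transition state of the acetoxy member. Comparing distances and progress directly, the two members are about the same in the H6-N5 distance, the H6-C6 distance, the share of its change in bond order that H6-N5 has made and the share of its change in bond order that H6-C6 has made, all at the transition state. As for the place of the saddle point on the path, the transition state is central in both members.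

Where does the step end? The reaction energy in electronic energy between the reactant and the product, each at its lowest located minimum at ωB97M-V/def2-TZVP//B3LYP-D3(BJ)/def2-SVP in the gas phase for the cyclobutyl member, 1.4 kcal/mol, is lower than that for the acetoxy member, 5.3 kcal/mol. The barriers can also be read at the level that supplied the geometries: the barrier in electronic energy above the reactant at its lowest located minimum at B3LYP-D3(BJ)/def2-SVP in the gas phase for the cyclobutyl member, 23.8 kcal/mol, is lower than that for the acetoxy member, 27.1 kcal/mol.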